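In `N1C(S[C@H](Cc2ccc(cc2)C(/[CH:5]=[CH:2]/c2ccco2)=O)C1=O)=O.[CH:7]1=[CH:4][CH:6]=[CH:9]C1>>[C@H:2]1(c2ccco2)[C@@H:5]([C@@H:7]2C[C@H:9]1[CH:6]=[CH:4]2)C(c1ccc(cc1)C[C@H]1SC(=O)NC1=O)=O` the forecaster thought of the cyclopentadiene as the electron-rich diene adding across the C5-C2 double bond of an aryl enone. The forecaster saw the structures, the bonds that change, the method and what was asked, but no number. The drawing shows a Diels-Alder reaction. In the substrate C5 is bonded to the ketone carbon and C2 bears the furan ring. C9 and C7 are the outer carbons of the diene unit, joined through the methylene group of the ring. In the product C2-C9 and C5-C7 are new bonds, C6-C4 becomes double, and C5-C2, C9-C6 and C4-C7 each drop to a single bond.

The forecaster reasoned that the ketone would polarise the alkene and make C2 the more electrophilic carbon with the larger acceptor coefficient. It thought that the furan ring would act as a donor and stabilise developing positive character at C2. The forecaster expected a polar, unequal transition state with the attack of C9 on C2 running ahead of the bond from C7 to C5. It expected C2-C9 to be clearly the shorter of the two forming bonds. The forecaster argued that the substituent on C2 would keep this inequality moderate.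

For the barrier the forecaster expected a value above that of a simple acrylate-type dienophile. It reasoned that the alkene would be slowed by its two substituents and that the reaction would sacrifice the conjugation running from the furan through the alkene to the aroyl group. The forecaster argued that neither a Lewis acid nor a polar medium would stabilise charge separation in the gas phase. It assumed that part of the attraction between the bound partners would be lost at the transition state and would add to the apparent barrier. The forecaster judged the cyclopentadiene a very reactive, pre-organised diene and expected this to keep the value in check.

The origin of the energies and coordinates is OrbMol v2, which is a neural network potential. The potential approximates ωB97M-V with def2-TZVPD. Energies and geometries both include a correction from a small network trained on related steps at the potential's target DFT level. Counting starts at the two partners' complex, with gas-phase electronic energy. How high is the climb? The computation shows a barrier of 19.5 kcal/mol. The blind guess of 21.0 kcal/mol for the barrier was 1.5 kcal/mol too high. The step as a whole comes with an energy of reaction of -19.3 kcal/mol from the first minimum to the last. The two new bonds are drawn single, with C2-C9 measuring 1.57 Å at the product end of the path and a C5-C7 distance of 1.58 Å at the product end. The barrier counts from one conformer and arrangement of the partners, and a lower one is not ruled out.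

Wiberg bond orders and charges were taken from GFN2-xTB. How far have the bonds changed at the transition state? The new bonds appear as C2-C9 with a bond order of 0.35 in the transition state and C5-C7 with a bond order of 0.29. Among the bonds drawn double in the reactants, the computed structure has C5-C2 with a bond order of 1.39, C9-C6 with a bond order of 1.43 and C4-C7 with a bond order of 1.47. The bond between the two double bonds of the diene unit appears as C6-C4 with a bond order of 1.41. Between the two partners, the substrate has taken up electron density at the saddle point, and the cyclopentadiene has given up electron density at the transition state.

How long are the two new bonds in this structure? The optimised saddle point has C2-C9 measuring 2.13 Å. The guess of 2.10 Å for C2-C9 proved 0.03 Å too short. At the bond to C5, the geometry holds a C5-C7 distance of 2.26 Å in the transition state. The forecast of 2.45 Å for C5-C7 was 0.19 Å too long.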